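`CC[CH:4]=[N+:5]=[N-:7].NC(=O)[CH:1]=[CH2:3]`

Notes to self on this step. The ring of atoms in which the bonds change is, at the saddle point, a ring of five: C4, N5, N7, C1 and C3, in this reaction: `CC[CH:4]=[N+:5]=[N-:7].NC(=O)[CH:1]=[CH2:3]>>CC[C@@H:4]1[N:5]=[N:7][C@H:1](C(N)=O)[CH2:3]1`. As drawn, from left to right, this step is a 1,3-dipolar cycloaddition of a diazo compound to an alkene.

Take the diazo compound `CC[CH:4]=[N+:5]=[N-:7]` atom by atom. C4 is double-bonded to N5, and N5 is double-bonded to N7. N5 carries the formal plus charge and N7 the formal minus charge. C4 bears one hydrogen and an ethyl group, and neither nitrogen bears anything beyond the chain itself.

Now the alkene `NC(=O)[CH:1]=[CH2:3]`. C1 is double-bonded to C3. C1 bears one hydrogen and a primary amide group, attached through its carbonyl carbon, with two hydrogens on the amide nitrogen. C3 is a bare methylene end with two hydrogens. At the reacting atoms, then, there are two substituents in all: the ethyl group on C4 and the amide group on C1.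

Pairing the ends: C4 meets C3, and N7 meets C1. C4-C3 forms and N7-C1 forms, so two new bonds join the three-atom chain to the alkene, one at each end. The ethyl-bearing carbon goes to the methylene end, and the terminal nitrogen goes to the amide-bearing carbon. C4-N5 drops to a single bond. C3-C1 drops to a single bond. N5-N7 is drawn double on both sides of the arrow, so the drawing shows no change there, apart from the formal charges on N5 and N7, which are gone in the product. Nothing is drawn as breaking outright: every atom of both molecules stays in the one product.

The product `CC[C@@H:4]1[N:5]=[N:7][C@H:1](C(N)=O)[CH2:3]1` is a single neutral ring. Walk round it: C4, N5, N7, C1, C3 and back to C4. C4 keeps its ethyl group and its hydrogen, and C1 keeps its amide group and its hydrogen. C3 is now a methylene link between those two carbons, and the nitrogen pair closes the other side of the ring. C4 and C1 are both drawn as stereocentres.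

How far a bond has come means the share that it has made of its change in Wiberg bond order between the path's two ends; energies are electronic, at B3LYP-D3(BJ)/def2-SVP, in the gas phase, counted from the complex of the two partners. 9.1 kcal/mol up to the saddle point, -31.8 kcal/mol from end to end of the path. The saddle point in numbers: C4-C3 2.18 Å (bond order 0.37) and N7-C1 2.45 Å (bond order 0.22). The 657 steps of its class, computed alike, have a median of 34% for how far the two forming bonds have come at the saddle point, and eight of ten lie between 27% and 39%; here it is 29% on the mean: this step lies inside that span. Up to a reaction energy of -23.3 kcal/mol, their median, these steps make up the more downhill half, with saddle points at a median of 32%; the other half at 37%: in this class the bonds have come less far at the saddle points of the more downhill steps; this step is of the more downhill half. Three classes, computed alike and ordered by their median reaction energies, each with that median and, behind it, the median of how far the bonds have come at its saddle points: 405 steps of the kind a 1,3-dipolar cycloaddition of a sulfine (a thiocarbonyl oxide) to an alkyne: -57.5 kcal/mol, 30%; this step's own class, 657 steps: -23.3 kcal/mol, 34%; 158 steps of the kind a loss of carbon monoxide from a furan-2,3-dione to an alpha-oxoketene: +18.8 kcal/mol, 69%. Eight of ten or more of the steps of this step's class keep within 7 points of its median; allow for as much on a next step of the class; less far the more downhill that next step is. At the more reliable ωB97M-V/def2-TZVP the median reaction energy for this step's class would be about -31 kcal/mol in place of -23.3 kcal/mol. At ωB97M-V/def2-TZVP the median reaction energy for the 1,3-dipolar cycloaddition of a sulfine to an alkyne would be about -50 kcal/mol in place of -57.5 kcal/mol.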